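`[H]/N=[CH:3]\[O:6][C:7](C)(O)[C:8]#N`

The ring in which the bonds change holds four atoms at the saddle point, C3, O6, C7 and C8, and the reaction as drawn is `[H]/N=[CH:3]\[O:6][C:7](C)(O)[C:8]#N>>C[C:7](O)=[O:6].[H]/N=[CH:3]\[C:8]#N`.

What changes in this step is this: a carbon-carbon bond forms, a carbon-carbon bond breaks, a carbon-oxygen bond breaks and a carbon-oxygen single bond becomes a double bond; the class of this step holds steps that start from one molecule, taken from two public data sets and computed anew, that share one pattern of such changes with it. The sorting looks at the changing bonds and at which of them share an atom, at nothing beyond in the molecule; the members hold up to 10 non-hydrogen atoms.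

The reactant is one open-chain molecule, and O6 is the single atom that links C3 to C7. C3 is an imine carbon: it carries a hydrogen, a double bond to a nitrogen that bears its own hydrogen, and the single bond to O6. C7 carries four different groups: O6, a methyl group, a hydroxyl group and the cyano group, which is attached through C8. C8 is the cyano carbon, triple-bonded to its nitrogen. In the reactant C3 and C8 share no bond, and two atoms, O6 and C7, stand between them along the chain.

In the step, C7-C8 breaks and O6-C3 breaks, C3-C8 forms, and C7-O6 rises to a double bond. One molecule gives two. The products are acetic acid `C[C:7](=[O:6])O`, in which O6 is now the carbonyl oxygen on C7, and iminoacetonitrile `[H]/N=[CH:3]\[C:8]#N`, in which C3 bears the cyano group in place of O6.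

Both barriers count from the minimum at the reactant end of the path, at B3LYP-D3(BJ)/def2-SVP, with geometries and harmonic frequencies of that level, as an ideal gas at 298.15 K and 1 atm; in this class one molecule passes through the saddle point. The Gibbs free energy of activation is the electronic barrier plus the changes in zero-point energy and thermal enthalpy, plus the entropy term, which is minus the temperature times the change in entropy. In free energy the barrier of this step reads 57.8 kcal/mol, in electronic energy 61.5 kcal/mol: they differ by the correction, -3.7 kcal/mol. Taken alone the entropy term amounts to -1.3 kcal/mol; with one molecule, translation is kept and rotation nearly so, and what changes is vibration. 101 steps of the class are counted: their median correction is -2.6 kcal/mol, and four of five run from -4.7 kcal/mol to -1.3 kcal/mol; this step's correction lies inside that range. To estimate a further step of this class, take 2.6 kcal/mol off its electronic barrier and expect to be within 2.1 kcal/mol, as for at least four in five counted steps. What the median correction gives here, 58.9 kcal/mol, misses the computed 57.8 kcal/mol by 1.1 kcal/mol: inside the margin.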